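What has to happen to the bonds? In `C=[C:5](O)[CH:3](C)[NH:1][CH2:4]O` the bond C3-C5 breaks and the bond C4-H4 breaks, while C5-H4 forms. The hydrogen H4 leaves the carbon C4, which carries a hydroxyl group and the nitrogen N1, and ends on C5, the carbon that bears the other hydroxyl group and the terminal methylene. The chain is cut between C3 and C5, so one molecule becomes two: `C[CH-:3]/[NH+:1]=[CH:4]\O` and `[H]/[O+]=[CH:5]/[CH2-]`. As drawn, each fragment carries a positive and a negative formal charge, whereas the starting molecule is drawn with none.

A sceptic asks at once what a barrier for such a step means. From where is it counted, in what kind of energy, and with which method? The convention comes before any number: unless something else is named, an energy here is an electronic energy at B3LYP-D3(BJ)/def2-SVP in the gas phase, and a barrier is counted from the minimum at the reactant end of the path. The saddle point and the minima on both sides were optimised at B3LYP-D3(BJ)/def2-SVP, and every other level named below is a single point on those geometries.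

How high is the climb at the geometry's own level? The calculation finds a barrier in electronic energy above the minimum at the reactant end of the path at B3LYP-D3(BJ)/def2-SVP in the gas phase that comes to 73.5 kcal/mol. And where do the two fragments end? Between the two ends of the path stands a reaction energy of 47.2 kcal/mol in electronic energy between the minima at the two ends of the path at B3LYP-D3(BJ)/def2-SVP in the gas phase.

What does the dispersion term contribute to this number? With the term left out, the single points yield a barrier in electronic energy above the minimum at the reactant end of the path at B3LYP/def2-SVP//B3LYP-D3(BJ)/def2-SVP in the gas phase that comes to 74.1 kcal/mol, along with a reaction energy of 44.6 kcal/mol in electronic energy between the minima at the two ends of the path at B3LYP/def2-SVP//B3LYP-D3(BJ)/def2-SVP in the gas phase. Put as a shift, at B3LYP-D3(BJ)/def2-SVP, in electronic energy, the D3(BJ) dispersion term moves the barrier, counted from the minimum at the reactant end of the path, by 0.7 kcal/mol, which counts as about the same.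

What does the remaining level say of the same step? For the fragments it returns a reaction energy of 56.2 kcal/mol in electronic energy between the minima at the two ends of the path at ωB97M-V/def2-TZVP//B3LYP-D3(BJ)/def2-SVP in the gas phase. For the climb it has a barrier in electronic energy above the minimum at the reactant end of the path at ωB97M-V/def2-TZVP//B3LYP-D3(BJ)/def2-SVP in the gas phase that comes to 83.2 kcal/mol. Against the geometry's own level, in electronic energy in the gas phase, the change from B3LYP-D3(BJ)/def2-SVP to ωB97M-V/def2-TZVP//B3LYP-D3(BJ)/def2-SVP raises the barrier, counted from the minimum at the reactant end of the path, by 9.8 kcal/mol.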